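Read `Cl[C:1]#[N+:9][O-:3].CN(C)[C:6]#[N:5]>>CN(C)[c:6]1[o:3][n:9][c:1](Cl)[n:5]1` for the bonds to be made and broken: C1-N5 and O3-C6 are the two that form, and C1-N9 and N5-C6 are the two triple bonds that give way to ring bonds. As drawn, from left to right, this step is a 1,3-dipolar cycloaddition of a nitrile oxide to a nitrile.

The nitrile oxide is a chain of four atoms. Chlorine sits on C1, C1 is triple-bonded to N9, and N9 carries O3 at the far end. As drawn, N9 bears a formal positive charge and O3 a formal negative charge, while the molecule as a whole is neutral. The second molecule is dimethylcyanamide, a cyano group joined to the nitrogen of a dimethylamino group. C6 bears that amino nitrogen and is triple-bonded to N5, and N5 is the end atom, with nothing on it beyond C6. Neither molecule has a ring, and neither has a hydrogen on a reacting atom.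

The two ends of the nitrile oxide chain are C1 and O3, and the two atoms of the nitrile are C6 and N5. The drawing pairs carbon C1 with nitrogen N5 and oxygen O3 with carbon C6; the other pairing of these ends is not the one drawn. At the saddle point the reacting atoms C1, N9, O3, C6 and N5 form a ring of five atoms.

The product `CN(C)[c:6]1[n:5][c:1](Cl)[n:9][o:3]1` is an oxadiazole, with a new ring of five atoms closed by C1-N5 and O3-C6. C1 now bears the chlorine inside that ring, C6 bears the dimethylamino group, and the formal charges on N9 and O3 are gone.

Electronic energies in the gas phase, barriers from the separated molecules; both levels on geometries from B3LYP-D3(BJ)/def2-SVP. 10.4 kcal/mol at B3LYP/def2-SVP, 5.4 kcal/mol at B3LYP-D3(BJ)/def2-SVP: this step's barrier moves by -5.0 kcal/mol between the two. Of its class 63 steps are computed alike: for them that move has a median of -4.9 kcal/mol, and eight of ten lie between -5.7 kcal/mol and -4.2 kcal/mol: this step lies inside that span. The barrier at B3LYP/def2-SVP with the class's median added came within 0.8 kcal/mol of the barrier at B3LYP-D3(BJ)/def2-SVP in eight of ten or more of these steps: allow for as much on a next step of the class. On this step itself 10.4 kcal/mol with the median added gives 5.5 kcal/mol, 0.1 kcal/mol from the 5.4 kcal/mol at B3LYP-D3(BJ)/def2-SVP: within that allowance; with nothing added the two barriers lie 5.0 kcal/mol apart; this step is itself among the 63 steps counted.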